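I begin with a drawing and name each labelled atom. `C[N:3]1[CH2:13][O:8][CH2:12]1>>C[N:3]=[CH2:13].[O:8]=[CH2:12]`. Four labels. N3 is a ring nitrogen. It bears a methyl group, which carries no label, and it is bonded to both ring carbons. C13 is a methylene group between N3 and O8. O8 is the ring oxygen, an ether oxygen between two methylene groups. C12 is the other methylene group, between O8 and N3. I go round once: N3, C13, O8, C12, back to N3. The molecule `C[N:3]1[CH2:13][O:8][CH2:12]1` is a four-membered ring with one nitrogen and one oxygen, kept apart by a methylene group on either side.

Now the other drawing. `C[CH:2]([CH:5]=[O:6])[CH:9](C)[NH2:1]>>[H]/[N:1]=[CH:9]\C.C/[CH:2]=[CH:5]\[OH:6]`. Six atoms to name here. N1 is the nitrogen of a primary amino group. H1 is one of its two hydrogens. C9 is the carbon that carries the amino group; it also carries a methyl group and one hydrogen. C2 is the neighbour of C9; it carries a methyl group, one hydrogen and the aldehyde group. C5 is the aldehyde carbon. O6 is the aldehyde oxygen. The molecule `C[CH:2]([CH:5]=[O:6])[CH:9](C)[NH2:1]` is an open chain, an amino aldehyde. Two carbons, C9 and C2, stand between N1 and C5.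

Back to the ring compound. C12-N3 breaks. C13-O8 breaks. Two ring bonds go, and they share no atom. The other two ring bonds are single as drawn at the start. C13-N3 rises to a double bond. C12-O8 rises to a double bond. Nothing new is joined. The ring splits into two fragments. N3 keeps its methyl group and C13, and I get the imine `C[N:3]=[CH2:13]`. O8 keeps C12, and I get formaldehyde, `[O:8]=[CH2:12]`. New at the end: a carbon-nitrogen double bond and a carbonyl group. Gone: the ring. At the saddle point the reacting atoms form a ring of four: N3, C13, O8, C12. Every hydrogen is bonded at the end to the carbon that bore it at the start.

Then the chain. N1-H1 breaks. O6-H1 forms. The hydrogen goes from the amine nitrogen to the aldehyde oxygen. C9-C2 breaks, and the chain parts between the carbon with the amino group and the carbon with the aldehyde group. Three further bonds are drawn differently on the two sides. C9-N1 rises to a double bond. C5-C2 rises to a double bond. C5-O6 drops to a single bond. I tally: two bonds break and one forms. N1 and C9 with its methyl group give the imine `[H]/[N:1]=[CH:9]\C`, with one hydrogen left on nitrogen. C2, C5, O6 and H1 give the enol `C/[CH:2]=[CH:5]\[OH:6]`. New at the end: a carbon-nitrogen double bond, a carbon-carbon double bond, a hydroxyl group. Gone: the amino group and the aldehyde group. At the saddle point the reacting atoms form a ring of six: N1, H1, O6, C5, C2, C9.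

I set the two side by side. Alike: each starts from one molecule and ends as two. Each gives an imine among its fragments. In each, the atoms that change close a ring, and single bonds around it turn into double bonds while others go. Unlike: the first reaction opens a ring that is drawn in the molecule; the second reaction starts from an open chain. The first reaction ends with a carbonyl group that it did not have; the second reaction starts with one and turns it into a hydroxyl group on a double bond. The first reaction breaks a carbon-nitrogen and a carbon-oxygen bond. The second reaction breaks a carbon-carbon bond and a bond from nitrogen to hydrogen, and it makes a bond from oxygen to hydrogen. The first reaction has four named atoms, all carbon, nitrogen or oxygen. The second reaction has six, and one of them is a hydrogen. Read off the two drawings, one or more of the bonds that form or break in the second reaction end at a hydrogen atom, in the first reaction none does; both start from one molecule and end as more than one.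

The level is ωB97M-V/def2-TZVP on geometries from B3LYP-D3(BJ)/def2-SVP in the gas phase throughout; each barrier is counted from the minimum at the reactant end of the path. Temperature 298.15 K; zero-point and thermal terms from a frequency calculation at B3LYP-D3(BJ)/def2-SVP. From electronic energy to free energy, the first reaction's barrier in kcal/mol reads 42.3 (electronic energy), 40.0 (zero-point energy added), 40.2 (enthalpy), 39.5 (free energy, harmonic, 1 atm), 39.6 (free energy, low modes after Grimme, 1 M). The barrier of the second reaction, kind by kind, in kcal/mol: 42.3 (electronic energy), 38.6 (with zero-point energy), 38.5 (enthalpy), 38.6 (free energy, harmonic, 1 atm), 38.5 (free energy, low modes after Grimme, 1 M). From 1 atm to 1 M neither free-energy barrier moves: in each reaction one species becomes one saddle point. The low modes' treatment after Grimme moves the first reaction's barrier by about +0.1 and the second's by about -0.2 kcal/mol in the last step, apart from the standard state.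

Ring opening beside hydrogen transfer with chain cleavage: in electronic energy the two barriers lie within 1.0 kcal/mol of each other; in free energy (low modes after Grimme, 1 M) the first reaction's is the higher by 1.1 kcal/mol. Four ring atoms, two ring bonds gone, every hydrogen where it was: among the 2,894 reactions from one molecule with no hydrogen among the atoms whose bonds form or break, whose changing bonds close a ring of four, the zero-point step has a median of -1.9 and its first and last tenth at -3.3 and -0.8 kcal/mol: the first reaction's, -2.3 kcal/mol, lies between these two tenths. H1 travels from N1 to O6 within one molecule, and among the 320 reactions from one molecule, where a hydrogen goes from nitrogen to oxygen, the zero-point step has a median of -3.6 and its first and last tenth at -4.7 and -2.2 kcal/mol: the second reaction's, -3.7 kcal/mol, lies between these two tenths. Side by side again, the ring compound and the amino aldehyde: zero-point energy shifts the second reaction's barrier by -3.7 and the first reaction's by -2.3 kcal/mol; 1.4 kcal/mol lies between the two steps, and the lower one is the second reaction's. Counting bonds to hydrogen off the drawings, I get seven in the ring compound and eleven in the amino aldehyde; above 2,500 cm-1 the first reaction has seven modes in the reactant and seven at the saddle point, the second eleven and ten; in both the first count equals the number of bonds to hydrogen atoms; the second reaction has one such mode fewer at its saddle point and one bond to hydrogen that breaks, N1-H1; the first reaction has none fewer and none that breaks. With N1-H1 marked as the bond to hydrogen that breaks in the second reaction, of the two zero-point steps the modes above 2,500 cm-1 give +0.3 in the first reaction and -4.8 kcal/mol in the second, 5.1 kcal/mol apart, the lower in the second reaction; all other modes together give -2.6 in the first and +1.1 kcal/mol in the second. For my pair, a ring opening among carbon, nitrogen and oxygen next to a hydrogen handover, the zero-point step is the lower where a hydrogen is among the atoms whose bonds form or break, as in 78 of 100 pairs of this kind. The modes above 2,500 cm-1 are the stretches of the bonds to hydrogen; in the second reaction the hydrogen whose bond breaks has no such stretch at the saddle point, and that stretch's zero-point energy comes off the barrier.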